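Bonds made and broken in `N#CC[C:5]1=[C:2](Cl)[CH2:3][O:8][C:9](=O)[CH2:4]1>>N#CC[C:5]([C:2](Cl)=[CH2:3])=[CH2:4].O=[C:9]=[O:8]`: C4-C9 and C3-O8 break, and no new bond forms between atoms that were apart. The reactant is a six-membered ring with an ester group built into it and one carbon-carbon double bond. That double bond joins C5 and C2. C2 carries the chlorine, and C5 carries a cyanomethyl group, which puts the cyano group one carbon away from C5. C3 is a methylene linking C2 to the ring oxygen O8. C4 is a second methylene, linking C5 to the carbonyl carbon C9, and C9 holds O8 and the carbonyl oxygen. C9 leaves with both of these oxygens as carbon dioxide, and O8-C9 rises to a double bond. The four carbons left behind open into a chain: C5-C2 drops to a single bond, while C4-C5 and C2-C3 each rise to a double bond. What is new in this open-chain product is a diene, with C3 and C4 as its two terminal methylene ends. 45 reactions that we have computed ourselves make up a card (the numbers of one class's reactions, counted together) of this reaction's class: each is, as drawn, a retro-hetero-Diels-Alder loss of carbon dioxide from a 3,6-dihydro-2-pyranone to a diene; all of them start from a 3,6-dihydro-2-pyranone with groups at positions 4 and 5, neither of them an aryl or hetaryl group; their size: 9 to 12 non-hydrogen atoms in all. Measured from the minimum at the reactant end of the path, every barrier here is an electronic energy at ωB97M-V/def2-TZVP//B3LYP-D3(BJ)/def2-SVP in the gas phase. 45.3 kcal/mol is the card's median barrier, and 36.4 kcal/mol to 50.5 kcal/mol holds eight of ten of its barriers. With each member left out in turn, the median of the others misses its barrier by 3.3 kcal/mol on the mean and comes within two kcal/mol for 58% of them. Made without this reaction, the estimate is 45.3 kcal/mol. This reaction's calculated barrier is 48.9 kcal/mol. The range of eight in ten of the card's barriers has this one inside it. The estimate stands 3.6 kcal/mol too low, which is about as large as the 3.3 kcal/mol that the card errs by on the mean. At the saddle point, for C4-C9 the card's middle eight tenths run from 1.69 Å to 1.80 Å, the card's estimate is 1.75 Å, the calculated length 1.79 Å; for C3-O8 the card's middle eight tenths run from 2.14 Å to 2.22 Å, the card's estimate is 2.19 Å, the calculated length 2.15 Å.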